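`[Pd+:2](<-[P:4](C1CCCCC1)(C1CCCCC1)C1CCCCC1)(<-[OH:8][B-:5]([c:3]1sccc1)([OH:6])O)[c:1]1c(nc(N)c(C(=O)N=C([NH2:7])N)n1)Nc1ccccc1`

The aminopyrazine ring is bound to Pd2 through C1, and the thienyl ring is bound to B5 through C3, as the step displays: `[Pd+:2](<-[P:4](C1CCCCC1)(C1CCCCC1)C1CCCCC1)(<-[OH:8][B-:5]([c:3]1sccc1)([OH:6])O)[c:1]1c(nc(N)c(C(=O)N=C([NH2:7])N)n1)Nc1ccccc1>>[Pd:2]([c:1]1c(Nc2ccccc2)nc(c(C(N=C([NH2:7])N)=O)n1)N)(<-[P:4](C1CCCCC1)(C1CCCCC1)C1CCCCC1)(<-[OH:8][B:5](O)[OH:6])[c:3]1sccc1`. The change drawn is a transmetalation from a bound boronate. Boron B5 also carries oxygens, among them O6 and O8, and O8 gives its electrons to Pd2, which holds the phosphine as well. The phosphine is tricyclohexylphosphine, bound through P4. Both geometries and energies are those of the neural network potential OrbMol v2.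

The forecaster read palladium as a cationic square-planar centre, with P4 opposite C3 and C1 opposite O8. In that reading, anionic boron had already polarised and weakened C3-B5, and the carbon next to sulfur was a good nucleophile primed to migrate. The oxygen bridge held boron near, and the forecaster pictured a compact shift across the ring of palladium, oxygen, boron and carbon, with B5 flattening toward a neutral boric acid still attached through O8. Charge neutralisation in the gas phase looked like a strong driving force, which pointed the forecaster to a fairly early saddle point and a modest barrier. The costs the forecaster weighed were the ring strain and the crowding between the phosphine and the thienyl ring, both eased by the existing contact between C3 and palladium. The forecaster therefore settled on a forming bond only modestly longer than its final value and a breaking bond moderately stretched.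

The potential mimics ωB97M-V in def2-TZVPD. The drawing leaves it out, but C3 bridges B5 and Pd2 from the start, and Pd2, O8, B5 and C3 make up the ring that the step reorganises. The bond Pd2-C3 is completed, and C3-B5 is lost. At the transition state C3 stands opposite P4, and O8 opposite C1. At the start Pd2-C3 is 2.34 Å, at the saddle point 2.14 Å, at the end 2.05 Å. The guess for the forming bond at the transition state, 2.22 Å, ended up 0.08 Å too long. C3-B5 is 1.66 Å at the start and 2.03 Å at the saddle point. The guess for the breaking bond at the transition state, 1.85 Å, turned out 0.18 Å too short. The end drawing keeps O8 on both Pd2 and B5: at the start Pd2-O8 is 2.17 Å, at the transition state 2.19 Å. At the start the angle Pd2-C3-B5 is 81°, at the saddle point 77°. At the start the total of the angles between the oxygens at B5 is 330°, at the saddle point 343°, at the end 360°. At the transition state the angle P4-Pd2-C3 is 170°, at the end 168°. Pd2-P4 passes from 2.26 Å at the start to 2.31 Å at the transition state and to 2.37 Å at the end. The side chain on the pyrazine ring carries H7, and O6 belongs to the boron unit: the distance H7···O6 is 2.2 Å at the start, 2.2 Å at the saddle point and 4.0 Å at the end. Barriers count from the starting minimum, as gas-phase electronic energy. The step takes a climb of 9.7 kcal/mol to the saddle point. A single initial conformer underlies the barrier. The end lies at -0.9 kcal/mol against the start, which counts as level. The guess of 10.0 kcal/mol for the barrier turned out 0.3 kcal/mol too high. No further arrangement of the groups round palladium was computed.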